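Start with what the drawing shows. The reactant `C[C:5](C)=[C:4](O)/[CH:9]=[CH:7]\C` is an open chain of four reacting carbons, C5, C4, C9 and C7, in that sequence. C5 is one end of the chain and carries two methyl groups. Its neighbour C4 carries the hydroxyl group. C9 has only a hydrogen besides its two chain neighbours. C7, the other end, carries one methyl group and one hydrogen. As drawn, there is a double bond between C5 and C4 and another between C9 and C7, with a single bond linking C4 to C9.

The product `C[C:5]1(C)[C:4](O)=[CH:9][CH:7]1C` is a ring of four carbons made of these same atoms. The two chain ends are now joined, so C5-C7 forms. Around the ring the other three bonds trade places. C4-C5 drops to a single bond. C4-C9 rises to a double bond. C9-C7 drops to a single bond. The hydroxyl group ends up on the ring's one double bond, the two methyl groups sit on a ring carbon with four carbon neighbours, and next to it stands the carbon with the single methyl group. The reacting atoms at the transition state form that same ring of four.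

That leaves the open questions. How long is the gap between the chain ends at different places along the way, and how much bond is there across it? Where on the path does the transition state sit? How high is the climb? Does the path run in a single sweep?

Two conventions are needed for what comes next. For the bonding, the bond orders are of Wiberg's kind, in the IAO basis. For the energies, unless something else is named, an energy here is an electronic energy at B3LYP-D3(BJ)/def2-SVP in the gas phase, and a barrier is counted from the minimum at the reactant end of the path.

On the course of the path the calculation gives a plain answer: the path runs in one stage.

Now walk along it from the reactant end and keep an eye on the two chain ends, the carbon with two methyl groups and the carbon with one. The thing to look at is the distance across the gap and the bond order that goes with it. The calculation finds that 27% into the stretch of the path in which the bonds change, the electronic energy at B3LYP-D3(BJ)/def2-SVP in the gas phase stands at 39.4 kcal/mol above the minimum at the reactant end of the path; C5-C7 is 2.49 Å long (bond order 0.24).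

Where is the top? According to the calculation, the transition state comes at 51% of the stretch of the path in which the bonds change, and judged by how far the bond changes have come, the transition state is central. How does the new bond stand there? The calculation finds that C5-C7 is half changed at 51% of the stretch of the path in which the bonds change.

How high is that top? The path itself shows a 45.9 kcal/mol barrier in electronic energy above the minimum at the reactant end of the path at B3LYP-D3(BJ)/def2-SVP in the gas phase. A second energy evaluation on the same geometries gives a 47.6 kcal/mol barrier in electronic energy above the minimum at the reactant end of the path at ωB97M-V/def2-TZVP//B3LYP-D3(BJ)/def2-SVP in the gas phase.

Past the top, look at the same pair of atoms again near the product end of the stretch, where the ring of four carbons is the thing to judge. What do the distance, the bond order and the energy say there? The calculation gives that 99% into the stretch of the path in which the bonds change, the electronic energy at B3LYP-D3(BJ)/def2-SVP in the gas phase stands at 22.2 kcal/mol above the minimum at the reactant end of the path; C5-C7 is 1.72 Å long (bond order 0.88).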